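The forecaster could see the two drawn structures, the list of bonds that change, and the method that was to be applied; it saw no energy, no distance and no geometry of the saddle point. The starting material is `CC(C)(OC(=O)O)C(N)=O`, and the product is `CC1(C)O[C@]1(O)OC(N)=O`. With labels on the reacting atoms the step reads `C[C:9](C)(O[C:7](O)=[O:3])[C:5](N)=O>>C[C:9]1(C)O[C@:7]1(O)[O:3][C:5](N)=O`.

What the drawings say is plain enough. C9 is the quaternary carbon that carries two methyl groups, an oxygen, and the amide carbon C5. That oxygen links C9 to C7, the carbon that also bears a hydroxyl group and the doubly bonded oxygen O3. In the step C9-C5 breaks. The amide carbon goes over to oxygen, so that C5-O3 forms. C9-C7 forms too, and with the oxygen that already joins these two carbons a three-membered ring closes. C7-O3 drops to a single bond. In the product C7 carries three oxygens and one carbon.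

The forecaster reasoned that the product should be a poor place to end up. It argued that the small ring with its oxygen-laden carbon would be costly and that the carbonyl group at C7 would be given up. It pictured the amide carbon passing through a bridged arrangement between C9 and O3 in which that carbon would be almost unbound. The forecaster thought that the two methyl groups on C9 and the amide nitrogen would help somewhat, but it judged that this help would not pay for the broken carbon-carbon bond. From this it expected a very high barrier. The forecaster reasoned further that a step so costly in energy should have a transition state that looks like the product. It expected C9-C5 to be clearly stretched there, and it expected C5-O3 to be on the way without being made.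

Now to the calculation, and the geometry comes before the energy. At the saddle point the reacting atoms C9, C7, O3 and C5 form a ring of four atoms. The bond that has to go starts with C9-C5 measuring 1.56 Å at the reactant end of the path, and the optimised saddle point has C9-C5 measuring 2.41 Å at the transition state. On that distance, the forecast of 2.12 Å for C9-C5 was 0.29 Å too short. The bond from the amide carbon to oxygen appears there with C5-O3 measuring 1.50 Å, and the path ends with C5-O3 measuring 1.37 Å at the product end of the path. The blind forecast of 1.92 Å for C5-O3 at the transition state was 0.42 Å too long. The ring-closing contact shows C9-C7 measuring 2.05 Å, against C9-C7 measuring 1.46 Å at the product end of the path.

Distances are one gauge of progress and bond orders are another. A word on definitions: the charges are IAO charges and the bond orders are of Wiberg's kind, in the IAO basis, at B3LYP-D3(BJ)/def2-SVP. By that gauge, C9-C5 has covered 79% of the way to its product bond order at the transition state, and C5-O3 has covered 72% of the way to its product bond order. For the ring closure, C9-C7 has covered 28% of the way to its product bond order. Across the set, the three forming and breaking bonds have made 60% of their change in bond order on average. As to where the saddle point lies between the two ends, the blind forecast that the transition state would be late does not hold: this is a central transition state.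

That leaves the height of the climb. The convention for energies: unless something else is named, an energy here is an electronic energy at M06-2X/def2-TZVP on geometries from B3LYP-D3(BJ)/def2-SVP in the gas phase, and a barrier is counted from the minimum at the reactant end of the path. The end point of the path lies at a reaction energy in electronic energy between the minima at the two ends of the path at M06-2X/def2-TZVP//B3LYP-D3(BJ)/def2-SVP in the gas phase that comes to 25.1 kcal/mol. For the climb itself the computed result is a barrier in electronic energy above the minimum at the reactant end of the path at M06-2X/def2-TZVP//B3LYP-D3(BJ)/def2-SVP in the gas phase that comes to 99.7 kcal/mol. Set against this number, the blind forecast of 58.0 kcal/mol for the barrier in electronic energy above the minimum at the reactant end of the path at M06-2X/def2-TZVP//B3LYP-D3(BJ)/def2-SVP in the gas phase was 41.7 kcal/mol too low.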